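In the reaction as drawn, `C/[N:5]=[C:9](C(F)(F)F)/[CH:4]=[CH:6]\[O:8][Si:3](C)(C)C>>C[N:5](/[C:9](C(F)(F)F)=[CH:4]\[CH:6]=[O:8])[Si:3](C)(C)C`, a methyl group sits on N5, a trifluoromethyl group on C9 and a trimethylsilyl group on O8.

The step drawn here, read from left to right, is a 1,5-shift of a silyl group from oxygen to nitrogen.

The reactant is an open chain and holds no ring. N5 and C9 share a double bond, an imine unit, and N5 has two neighbours: the carbon of its methyl group and C9. C9 carries no hydrogen; its neighbours are N5, C4 and the carbon of the trifluoromethyl group. A single bond joins C9 to C4, and C4 and C6 share a second double bond, with one hydrogen on each of these two carbons. C6 holds O8 by a single bond, and O8 holds Si3 by another, which makes this end of the molecule a silyl enol ether. The five atoms N5, C9, C4, C6 and O8 thus form one unbranched run of alternating double and single bonds, with nitrogen at one end and oxygen at the other. Si3 is bonded to O8 and to three methyl groups.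

Reactant and product are isomers, and neither structure carries a formal charge. N5-Si3 forms and O8-Si3 breaks. C9-C4 rises to a double bond, and so does C6-O8. N5-C9 drops to a single bond, and so does C4-C6. The three methyl groups on silicon, the methyl group on nitrogen and the trifluoromethyl group stay bonded as they were, and C4 and C6 each keep their hydrogen.

The product has a nitrogen with three single bonds, to its methyl group, to Si3 and to C9, and an aldehyde group at C6.

Both barriers count from the reactant at its lowest located minimum, at B3LYP-D3(BJ)/def2-SVP, with geometries and harmonic frequencies of that level, as an ideal gas at 298.15 K and 1 atm; in this class one molecule passes through the saddle point. From electronic to Gibbs free energy a barrier adds three changes: zero-point energy, thermal enthalpy, and entropy times minus the temperature. The barrier goes from 9.9 kcal/mol in electronic energy to 13.4 kcal/mol in free energy: by +3.5 kcal/mol. One molecule keeps its translation and nearly all its rotation: the entropy term alone comes to +3.7 kcal/mol. 46 reactions counted for the class: a median correction of +2.3 kcal/mol, four in five between +1.7 kcal/mol and +3.6 kcal/mol; here it lies inside that range. Among these reactions a correction of +2.3 kcal/mol brought the electronic barrier to the one in free energy, within a margin of 1.3 kcal/mol, in at least four cases in five. 9.9 kcal/mol plus 2.3 kcal/mol makes 12.2 kcal/mol; computed: 13.4 kcal/mol; the gap, 1.2 kcal/mol, lies inside the margin.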